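`CN1[CH2:4][CH:6]=[C:2](C(C)(C)C)[CH2:9]1`

Two bonds have to break, H4-C4 and C9-H9, and one has to form, H4-H9. The ring carbons have to change as well: C4-C6 and C2-C9 gain double-bond character, and C6-C2 drops to a single bond. The step as drawn is `CN1[CH2:4][CH:6]=[C:2](C(C)(C)C)[CH2:9]1>>Cn1[cH:4][cH:6][c:2](C(C)(C)C)[cH:9]1.[H][H]`. As drawn, from left to right, this step is a loss of dihydrogen from a five-membered ring (a 1,4-elimination across the ring).

What can be read off the drawing deserves a check of its own. The ring on the left has five members: the nitrogen, which carries a methyl group, then C4, C6, C2 and C9. C4 and C9 both stand next to the nitrogen. Each is a methylene carbon that gives up one hydrogen, H4 from C4 and H9 from C9, and each keeps its other hydrogen. C6 and C2 share the one double bond of the ring, and C2 carries the tert-butyl group. The methyl and tert-butyl groups stand outside the change. H4 and H9 start on different ring carbons and leave as one molecule.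

Nothing in the drawing gives a distance or an energy, and each claim from here on has to rest on a computed value. A sceptic wants the place, the height and the order of events, each asked for separately. Where on the path does the transition state lie? Do the bonds change together or one after the other? How high is the barrier, and how do the two ends of the path compare in energy? Numbers need a convention. What follows is electronic energy at B3LYP-D3(BJ)/def2-SVP in the gas phase wherever nothing else is named, with each barrier counted from the minimum at the reactant end of the path. Bond orders are Wiberg bond orders in the IAO basis and charges are IAO charges.

Take a point on the climb and look at three things: the gap between H4 and H9, and the bonds that tie each of these hydrogens to its carbon. 26% into the stretch of the path in which the bonds change, the electronic energy at B3LYP-D3(BJ)/def2-SVP in the gas phase stands at 42.7 kcal/mol above the minimum at the reactant end of the path; H4-H9 is 1.28 Å long (bond order 0.24), H4-C4 is 1.41 Å long (0.63), C9-H9 is 1.41 Å long (0.63).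

One point leaves the summit open. Where is it? The transition state lies at 35% of the stretch of the path in which the bonds change. How high does it stand? The calculation finds a barrier of 45.6 kcal/mol in electronic energy above the minimum at the reactant end of the path at B3LYP-D3(BJ)/def2-SVP in the gas phase. Beside that number belongs a barrier of 48.0 kcal/mol in electronic energy above the minimum at the reactant end of the path at ωB97M-V/def2-TZVP//B3LYP-D3(BJ)/def2-SVP in the gas phase.

How is this saddle point to be graded from the bonds themselves? Judged by how far the bond changes have come, the transition state is central. And the two bonds that break, how do they compare there? At the transition state, C9-H9 and H4-C4 are about equally far along. Is there a stopping place anywhere on the way? The path has a single stage.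

The order of events still has to be checked, one pair of bonds at a time. For the two bonds that break, along the path C9-H9 and H4-C4 change together. For the new bond against each of them, along the path H4-C4 and H4-H9 change together, and along the path C9-H9 and H4-H9 change together.

Beyond the saddle, the same three bonds are the ones to inspect once more, with the pair of hydrogens as the thing to watch. 76% into the stretch of the path in which the bonds change, the electronic energy at B3LYP-D3(BJ)/def2-SVP in the gas phase stands at 25.7 kcal/mol above the minimum at the reactant end of the path; H4-H9 is 0.78 Å long (bond order 0.87), H4-C4 is 1.94 Å long (0.09), C9-H9 is 1.94 Å long (0.09). The point at 76% of that stretch is not the path's end: its energy stands 21.9 kcal/mol above the minimum at the product end of the path. The calculation gives a reaction energy in electronic energy between the minima at the two ends of the path at B3LYP-D3(BJ)/def2-SVP in the gas phase that comes to 3.8 kcal/mol.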